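The forecaster could see the two drawn molecules, the product, and which bonds change; it saw no energy, no length and no bond order from the calculation. The whole step reads `C[C:4]1=[CH:2][CH:1]=[CH:8]C1.FC(F)(F)[CH:6]=[O:3]>>C[C@@:4]12C[C@@H:8]([CH:1]=[CH:2]1)[O:3][C@@H:6]2C(F)(F)F`. To fix the names, partner A is `C[C:4]1=[CH:2][CH:1]=[CH:8]C1`, which bears C1, C2, C4 and C8, and partner B is `[O:3]=[CH:6]C(F)(F)F`, which bears O3 and C6. In partner A the four labelled carbons run as a chain, C4 to C2 to C1 to C8, inside a five-membered ring, and C4 carries the methyl group. In partner B the carbonyl carbon C6 carries the trifluoromethyl group. C4-C6 forms and C8-O3 forms. C2-C1 rises to a double bond. C4-C2 drops to a single bond, C1-C8 drops to a single bond, and C6-O3 drops to a single bond. The product `C[C@]12C=C[C@H](C1)O[C@@H]2C(F)(F)F` is a bicycle with an oxygen in one bridge.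

From these drawings the forecaster reasoned that the trifluoromethyl group would pull electron density out of the carbonyl and make C6 eager for electrons. It thought that the methyl group should enrich the diene somewhat. The forecaster argued that a ring diene should need no great effort to get into reacting shape. Its guessed barrier would therefore be a middling one. On the bond lengths, the forecaster expected the carbon-carbon contact to be the tighter of the two at the saddle point. It reasoned that closing this bond would put negative character on O3, next to a group that should steady it, while the positive character would spread over the remaining three carbons of the diene. The forecaster thought that oxygen would be the poorer partner for bond making, so that the carbon-oxygen contact should still be distinctly long. With one contact tight and the other open, the forecaster concluded that the saddle point should lie about midway between the two ends of the path.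

Now to the calculation. In it, the path runs in one stage, through an exo saddle point in which the reacting atoms make a ring of six. The carbon-carbon contact comes first in my reading of the geometry: the optimised saddle point has C4-C6 at 2.04 Å at the transition state. The forecast of 2.05 Å for C4-C6 was 0.01 Å too long, which counts as a hit. The same structure shows C8-O3 at 2.07 Å. For this oxygen contact, the forecast of 2.45 Å for C8-O3 was 0.38 Å too long.

How far along is the bonding? A word on definitions: the bond orders are of Wiberg's kind, in the IAO basis and the charges are IAO charges, at B3LYP-D3(BJ)/def2-SVP. By that count, C4-C6 stands at 50% of its change in bond order at the transition state, and C8-O3 stands at 37% of its change in bond order. Over the pair, the two forming bonds have made 43% of their change in bond order on average. On where the saddle point lies, the blind forecast that the transition state would be central holds: this is a central transition state.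

What remains is the height of the climb, and the convention needs stating once: barriers are counted from the separated molecules; unless something else is named they are given in electronic energy, in the gas phase, at ωB97M-V/def2-TZVP//B3LYP-D3(BJ)/def2-SVP. The functional used for the geometries gives an 8.6 kcal/mol barrier in electronic energy above the separated molecules at B3LYP-D3(BJ)/def2-SVP in the gas phase. A range-separated functional yields a 17.0 kcal/mol barrier in electronic energy above the separated molecules at ωB97X-D/def2-TZVP//B3LYP-D3(BJ)/def2-SVP in the gas phase. The reference value is a 13.9 kcal/mol barrier in electronic energy above the separated molecules at ωB97M-V/def2-TZVP//B3LYP-D3(BJ)/def2-SVP in the gas phase. Against that number, the blind forecast of 16.0 kcal/mol for the barrier in electronic energy above the separated molecules at ωB97M-V/def2-TZVP//B3LYP-D3(BJ)/def2-SVP in the gas phase was 2.1 kcal/mol too high.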